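Start from the drawing: `C/[C:5]([CH3:6])=[CH:3]/[N-:10][N+:7]#[C:2]c1ccc([N+](=O)[O-])cc1>>C[C:5](=[CH2:6])/[CH:3]=[N:10]\[N:7]=[CH:2]\c1ccc([N+](=O)[O-])cc1`. C2 is the carbon at the end of the dipole; it carries a nitrophenyl ring, has no hydrogen of its own, and is triply bonded to N7. Along the chain, N7 has the formal plus charge and N10 the formal minus. N10 is bonded to C3, a vinyl carbon with one hydrogen, and C3 is double-bonded to C5. C5 carries two methyl groups; C6 is one of them, with H6 among its hydrogens.

The step drawn here, read from left to right, is a [1,6] shift of hydrogen from a methyl group, cis to the dipole on the far carbon of the vinyl group, to the nitrile carbon of an N-vinyl nitrile imine, giving an azine. This shift is one of two rival steps of this nitrile imine, and this calculation does not show it to beat the other, ring closure to a 4H-pyrazole.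

Compare the two sides. H6-C6 breaks and H6-C2 forms. The chain between them reorganises: C6-C5 rises to a double bond, C5-C3 drops to a single bond, C3-N10 rises to a double bond, and N7-C2 drops to a double bond. The formal charges on N7 and N10 are gone in the product.

Open questions for the saddle point: how stretched are the two bonds to H6? Does one of them run ahead of the other? Does H6 cross with a charge that differs from the one it started with? Then, how high is the pass, and where does the step end?

Lengths come first. The starting structure has an H6-C6 distance of 1.11 Å at the reactant end of the path, and the finished azine has an H6-C2 distance of 1.10 Å at the product end of the path. The saddle point stands between them with lengths of 1.38 Å for H6-C2 and 1.34 Å for H6-C6 at the transition state. It has a single imaginary frequency of 1286i cm-1, and of the stretching of the two forming and breaking bonds in the imaginary mode, H6-C2 makes up 50%.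

To put numbers on progress, note that charges are IAO charges and bond orders are Wiberg bond orders in the IAO basis, at B3LYP-D3(BJ)/def2-SVP. H6-C2 has made 46% of its change in bond order at the transition state, and H6-C6 has made 47% of its change in bond order. At the transition state, H6-C6 and H6-C2 are about equally far along, and the transition state is central. The path has a single stage.

Where do the chain bonds stand at that point? The optimised structure has C6-C5 with a bond order of 1.27 at the transition state, C3-N10 with a bond order of 1.31 and C5-C3 with a bond order of 1.49.

And the charge on the travelling hydrogen? H6 has 0.13 e on H6 at the reactant end of the path and then 0.12 e on H6 at the transition state. C2, the atom receiving it, has 0.04 e on C2 at the reactant end of the path and then -0.01 e on C2 at the transition state.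

Now the height of the pass. Unless something else is named, barriers are counted from the minimum at the reactant end of the path and given in electronic energy, in the gas phase, at ωB97M-V/def2-TZVP//B3LYP-D3(BJ)/def2-SVP. The calculation gives a 22.2 kcal/mol barrier in electronic energy above the minimum at the reactant end of the path at ωB97M-V/def2-TZVP//B3LYP-D3(BJ)/def2-SVP in the gas phase. The step ends with a -30.7 kcal/mol reaction energy in electronic energy between the minima at the two ends of the path at ωB97M-V/def2-TZVP//B3LYP-D3(BJ)/def2-SVP in the gas phase.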